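`[CH:4]#[N+:8][NH-:5].c1ccc([C:7](c2ncco2)=[O:3])cc1`

The ring of atoms in which the bonds change has five members at the saddle point, C4, N8, N5, C7 and O3, and its atoms come from two molecules: `[CH:4]#[N+:8][NH-:5].c1ccc([C:7](c2ncco2)=[O:3])cc1>>c1ccc([C@@:7]2(c3ncco3)[NH:5][N:8]=[CH:4][O:3]2)cc1`. As drawn, from left to right, this step is a 1,3-dipolar cycloaddition of a nitrile imine to a carbonyl group.

One molecule, `[CH:4]#[N+:8][NH-:5]`, is the parent nitrile imine, a chain of three heavy atoms that carries nothing beyond hydrogen. C4 is its carbon end; it bears one hydrogen and is joined to N8 by a triple bond. N8, the middle atom, has C4 and N5 as its two neighbours, bears no hydrogen and carries the formal positive charge. N5, the nitrogen end, bears one hydrogen and the formal negative charge.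

The other molecule, `c1ccc([C:7](c2ncco2)=[O:3])cc1`, is a ketone. Its carbonyl carbon C7 is double-bonded to O3 and carries two ring substituents: a phenyl group and an oxazole ring, attached through the ring carbon that stands between the ring oxygen and the ring nitrogen. Neither ring holds a reacting atom, and the bonds within both stand unchanged in the product.

Two bonds form, and each joins the two molecules. C4-O3 forms between the carbon end of the chain and the carbonyl oxygen. N5-C7 forms between the nitrogen end and the carbonyl carbon. C4-N8 drops to a double bond. O3-C7 drops to a single bond.

The product, `[CH:4]1=[N:8][NH:5][C@@:7](c2ccccc2)(c2ncco2)[O:3]1`, is a five-membered ring of O3, C4, N8, N5 and C7, with no formal charge on any atom. C7 is now a stereocentre, drawn with one configuration, that bears O3, N5, the phenyl group and the oxazole ring; C4 and N5 each bear their hydrogen.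

In this class two molecules meet at the saddle point; level, geometries and harmonic frequencies: B3LYP-D3(BJ)/def2-SVP, gas phase; both barriers count from the separated molecules. Added here is the change in zero-point energy, the energy that a molecule's vibrations keep even at absolute zero. In electronic energy 4.7 kcal/mol, with zero-point energy 5.6 kcal/mol: this reaction's correction comes to +0.9 kcal/mol. Four in five of 39 counted reactions of the class show a correction from +0.8 kcal/mol to +1.9 kcal/mol, median +1.4 kcal/mol. Among these reactions a correction of +1.4 kcal/mol brought the electronic barrier to the one with zero-point energy, within a margin of 0.6 kcal/mol, in at least four cases in five. Here: 6.1 kcal/mol by the sum, 5.6 kcal/mol by the calculation: 0.5 kcal/mol apart, inside the margin.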